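Start with what the drawing settles. In `CO[c:7]1[cH:2][cH:9]o[cH:3]1` the methoxy group sits on C7, and the ring runs from C7 through C2 to C9, then through the ring oxygen to C3 and back to C7. The partner is an aldehyde, `C[CH:1]=[O:5]` in one member and `[O:5]=[CH:1]C1CC1` in the other, with C1 as its carbonyl carbon and O5 as its oxygen. In `CO[c:7]1[cH:2][cH:9]o[cH:3]1.C[CH:1]=[O:5]>>CO[C:7]1=[CH:2][C@H:9]2O[C@@H:3]1[C@@H:1](C)[O:5]2`, C3-C1 forms, C9-O5 forms, and C1-O5 drops to a single bond. The one group that varies stands on C1, methyl in one member and cyclopropyl in the other. It therefore sits directly on an atom that gains a bond, and one atom away from O5, which gains a bond too.

What has to be known? Does the swap on C1 touch the barrier, and in which direction? Does it reach the bond forming at C1, the bond forming at O5, or both? Does it reach the end of the step?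

Any number needs its convention, and here energies are given in electronic energy at ωB97M-V/def2-TZVP//B3LYP-D3(BJ)/def2-SVP in the gas phase, unless something else is named, and a barrier is counted from the separated molecules. For the barrier, going from the methyl member to the cyclopropyl member raises the barrier in electronic energy above the separated molecules at ωB97M-V/def2-TZVP//B3LYP-D3(BJ)/def2-SVP in the gas phase by 1.7 kcal/mol, from 20.8 kcal/mol to 22.5 kcal/mol.

Where in the transition state should one look? In both members the reacting atoms form a ring of six atoms, endo. Progress along a bond needs a measure as well: the bond orders are of Wiberg's kind, in the IAO basis, at B3LYP-D3(BJ)/def2-SVP.

The obvious bond to ask about is C3-C1, which ends on the carbon carrying the group. How long is it, and what share of its change in bond order has it made? And C9-O5, one atom further from the group? On these four counts, the two members are about the same in the C3-C1 distance, the C9-O5 distance, the share of its change in bond order that C3-C1 has made and the share of its change in bond order that C9-O5 has made, all at the transition state.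

A sceptic then looks inside each member. Which new bond has come further in the methyl member? There, C3-C1 is further along than C9-O5 at the transition state of the methyl member. And in the cyclopropyl member? Here, at the transition state of the cyclopropyl member, C3-C1 is further along than C9-O5.

Where on the path does the saddle point lie? In the calculation, the transition state is central in both members.

Has the swap on C1 touched the end of the step? For the two products, the reaction energy in electronic energy between the separate, relaxed molecules of the two sides at ωB97M-V/def2-TZVP//B3LYP-D3(BJ)/def2-SVP in the gas phase for the cyclopropyl member, -1.8 kcal/mol, is higher than that for the methyl member, -3.8 kcal/mol.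

Last, how does the barrier read at the level that produced the geometries? The barrier in electronic energy above the separated molecules at B3LYP-D3(BJ)/def2-SVP in the gas phase for the methyl member, 19.2 kcal/mol, is lower than that for the cyclopropyl member, 21.6 kcal/mol.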